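`C/[N+:6]([CH2-:9])=[CH:4]/[C:7](C)=O.CO[C:5](C)=[CH2:8]`

The eye of somebody who has the structures and nothing else goes first to the acetyl group on C4 in `C/[N+:6]([CH2-:9])=[CH:4]/[C:7](C)=O.CO[C:5](C)=[CH2:8]>>CO[C@@:5]1(C)[CH2:9][N:6](C)[C@@H:4]([C:7](C)=O)[CH2:8]1`. The step drawn here, read from left to right, is a 1,3-dipolar cycloaddition of an azomethine ylide to an alkene. Partner A is `[CH2-:9]/[N+:6](C)=[CH:4]\[C:7](C)=O`, which bears C4, N6, C7 and C9, and partner B is `[CH2:8]=[C:5](C)OC`, which bears C5 and C8.

Read the drawing atom by atom. In partner A, C9 is a bare methylene end and carries the negative charge as drawn, N6 carries a methyl group and the positive charge, and C4 carries a hydrogen and the acetyl group through C7. In partner B, C5 carries a methoxy group and a methyl group, and C8 is a bare methylene end. Two bonds form, C4-C8 and C9-C5, C8-C5 drops to a single bond, as does C4-N6, and a five-membered ring of C4, C8, C5, C9 and N6 closes.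

The forecaster reasoned that the acetyl group would pull electron density out of the dipole and make C4 its electrophilic end, but that choice of end is probably mistaken, since the group stabilises negative charge on C4 and should leave C9 the more electrophilic end. The methoxy and methyl groups on C5 were thought to push density onto C8. The forecaster concluded that nucleophilic C8 should pair with the supposedly electrophilic C4, leaving C9 to bond to the substituted C5. The forecaster expected that pairing to settle the lengths as well. On that premise, C4-C8 should be the shorter of the two new bonds at the transition state, since it would join the most strongly polarized partners. The forecaster judged that C9-C5 would stay the longer one, with C5 turning quaternary and a weaker electronic pull for that pair. The forecaster argued that converting two pi bonds into two sigma bonds would make the step strongly exothermic, so the transition state should sit early. The acetyl group should raise the barrier somewhat above that of a bare ylide. The forecaster reasoned that the electron-rich alkene would compensate for that rise.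

Now to the computed saddle point. It is endo, with the acetyl carbonyl group s-cis to the reacting C4-N6 double bond, and has a single imaginary frequency of 429i cm-1. Endo and exo go by the alkene's methyl group here, and not by its ether group. Along the path the bonds change in one stage. At the acetyl end of the dipole, the optimised structure has a C4-C8 distance of 2.43 Å at the transition state. The forecast of 2.18 Å for C4-C8 proved 0.25 Å too short. At the methylene end of the dipole, the new bond to the carbon bearing the methoxy group has a C9-C5 distance of 2.12 Å. The forecast of 2.50 Å for C9-C5 proved 0.38 Å too long. Set side by side, C9-C5 at the transition state, 2.12 Å, is shorter than C4-C8, 2.43 Å. In the finished ring, the path ends with a C4-C8 distance of 1.56 Å at the product end of the path and a C9-C5 distance of 1.56 Å.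

How far has each bond come at this point? Charges are IAO charges and bond orders are Wiberg bond orders in the IAO basis, at B3LYP-D3(BJ)/def2-SVP. The two new links stand at a C4-C8 bond order of 0.29 at the transition state and a C9-C5 bond order of 0.42. Elsewhere in the reacting frame, the same structure has a C8-C5 bond order of 1.42, a C4-C7 bond order of 1.16 and a C9-N6 bond order of 1.28. C4-C8 has made 30% of its change in bond order, and C9-C5 has made 44% of its change in bond order. On average the two forming bonds stand at 37% of their change in bond order. The blind forecast that the transition state would be early holds: this is an early transition state.

Which orbitals face each other across the gap? Partner B brings the HOMO of partner B at -6.1 eV at B3LYP-D3(BJ)/def2-SVP, and partner A brings the LUMO of partner A at -1.3 eV at B3LYP-D3(BJ)/def2-SVP. The gap from the HOMO of partner A to the LUMO of partner B at B3LYP-D3(BJ)/def2-SVP, 6.2 eV, is larger than the gap from the HOMO of partner B to the LUMO of partner A at B3LYP-D3(BJ)/def2-SVP, 4.9 eV. As for the electrons themselves, partner A has given up 0.04 e of charge at the transition state, and partner B has taken up 0.04 e of charge at the transition state.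

That leaves the energy, which is what a chemist planning this step wants to see. Energies are given in electronic energy at ωB97M-V/def2-TZVP//B3LYP-D3(BJ)/def2-SVP in the gas phase and a barrier is counted from the separated molecules, unless something else is named. Over the whole step, the calculation has a reaction energy of -51.6 kcal/mol in electronic energy between the separate, relaxed molecules of the two sides at ωB97M-V/def2-TZVP//B3LYP-D3(BJ)/def2-SVP in the gas phase. What does it cost to bend the two partners into their saddle-point shapes? The electronic distortion energy of partner A at B3LYP-D3(BJ)/def2-SVP in the gas phase, 16.1 kcal/mol, is larger than that of partner B, 14.3 kcal/mol. The 16.1 kcal/mol of electronic energy to distort partner A, the 14.3 kcal/mol of electronic energy to distort partner B and the electronic interaction energy of -22.7 kcal/mol between them add up to the barrier of 7.7 kcal/mol in electronic energy above the separated molecules at B3LYP-D3(BJ)/def2-SVP in the gas phase. For the step itself, the climb comes out as a barrier of 12.7 kcal/mol in electronic energy above the separated molecules at ωB97M-V/def2-TZVP//B3LYP-D3(BJ)/def2-SVP in the gas phase. The blind forecast of 11.0 kcal/mol for the barrier in electronic energy above the separated molecules at ωB97M-V/def2-TZVP//B3LYP-D3(BJ)/def2-SVP in the gas phase proved 1.7 kcal/mol too low, which counts as a hit.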